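Which bonds have to be made and broken, and between which labelled atoms, in `C=C[N:9]([CH3:3])[CH2:5][O:4]C>>C=C[N:9]=[CH2:5].C[O:4][CH3:3]`?

What is called its class here: steps of two public data sets, computed anew, whose bonds form, break and change in order between the same elements and in the same pattern as this one's.

C3-O4 has to be made. C3-N9 and O4-C5 have to be broken, and C5-N9 rises to a double bond.

What is the starting molecule? `C=C[N:9]([CH3:3])[CH2:5][O:4]C` is a neutral tertiary amine with an ether oxygen in one of its arms. Its nitrogen, N9, carries three carbon groups: a vinyl group, the methyl group C3 and the methylene group C5. C5 stands between N9 and O4. O4 carries a second methyl group, which stays on it through the step. The vinyl group likewise keeps all its bonds as drawn.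

What does each reacting atom bear at the start? C3 is a methyl carbon with three hydrogens, and its one bond to a heavy atom runs to N9. C5 bears two hydrogens and two heavy neighbours, N9 and O4. O4 has two single bonds, N9 three. No atom is charged as drawn, and no hydrogen changes place: every bond that changes joins two of the four atoms C3, O4, C5 and N9.

How are those atoms arranged at the saddle point? There the reacting atoms form a ring of four atoms, running C3, O4, C5, N9 and back to C3.

What comes out? Two molecules come from one. `C=C[N:9]=[CH2:5]` has the new double bond between N9 and C5: N9 now bears the vinyl group and C5 alone, and C5 is a terminal methylene. `C[O:4][CH3:3]` has the new C3-O4 bond: O4 now bears two methyl groups, and the molecule is dimethyl ether. Both are neutral.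

Gas phase, electronic energies, barriers from the minimum at the reactant end of the path; the geometries come from B3LYP-D3(BJ)/def2-SVP. Between B3LYP/def2-SVP and B3LYP-D3(BJ)/def2-SVP this step's barrier moves by -0.5 kcal/mol: from 89.3 kcal/mol to 88.8 kcal/mol. Eight of ten of the 143 steps of its class computed alike show a move between -1.0 kcal/mol and +0.3 kcal/mol, with a median of -0.3 kcal/mol: this step lies inside that span. Between B3LYP/def2-SVP and B3LYP-D3(BJ)/def2-SVP the class's median move is small, -0.3 kcal/mol: on a next step of this class computed alike it is the allowance that counts: 0.7 kcal/mol around the barrier at B3LYP/def2-SVP with the median added, as in eight of ten or more of these steps. For this step the sum is 89.0 kcal/mol and the barrier at B3LYP-D3(BJ)/def2-SVP 88.8 kcal/mol: 0.2 kcal/mol apart, within the allowance; taken as it is, the barrier at B3LYP/def2-SVP misses that at B3LYP-D3(BJ)/def2-SVP by 0.5 kcal/mol; this step is itself among the 143 steps counted.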